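`COC[N+:3]([B-:7](C)(C)[CH2:2][CH:5]=[CH2:1])=[CH2:6]`

One bond has to be made, C1-C6, and one has to be broken, C2-B7, in this reaction: `COC[N+:3]([B-:7](C)(C)[CH2:2][CH:5]=[CH2:1])=[CH2:6]>>COC[N:3]([B:7](C)C)[CH2:6][CH2:1][CH:5]=[CH2:2]`. As drawn, from left to right, this step is a transfer of the allyl group from boron to the imine carbon within the adduct of an allylborane with an imine, over a ring of six, giving an aminoborane. The left side is a single molecule with opposite formal charges on two bonded atoms: minus on B7, plus on N3. N3 is tied to C6 by a double bond, and C6 is a methylene end. B7 holds the allyl group through C2, and that group runs from C2 through C5 to C1, with its double bond between C5 and C1, so C1 is a methylene end too. Beside the allyl group, B7 carries two methyl groups, while N3 carries a methoxymethyl group. The right side is again a single molecule, this time with no formal charge on any atom. The new carbon-carbon bond joins the two methylene ends of the left side, and boron has parted from the allyl group at C2. N3-C6 drops to a single bond. C1-C5 drops to a single bond, and C5-C2 rises to a double bond, so the alkene has moved along the allyl chain and C2 is now the methylene end. On the right side, a chain of four carbons hangs on N3, running from C6 through C1 and C5 to C2.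
For both reaction energies the reactant side's energy is taken off the product side's: a difference between the reactant and the product, each at its lowest located minimum; the level is B3LYP-D3(BJ)/def2-SVP in the gas phase, for geometries and harmonic frequencies too; in this class one molecule becomes another. A correction of +1.4 kcal/mol leads from this step's reaction energy of -29.6 kcal/mol in electronic energy to -28.2 kcal/mol with zero-point energy. Every vibration keeps some energy even at absolute zero, its zero-point energy; the number of molecules stays the same, so no free motion is traded for vibration: the correction comes from vibrations that have grown stiffer or softer. Class aside, over 14,077 computed steps in which one molecule becomes another, none larger than 26 non-hydrogen atoms, the median correction is 0.0 kcal/mol, four in five from -0.9 kcal/mol to +1.8 kcal/mol; for a step whose class is not counted, that gives: the electronic reaction energy as it stands, margin 1.8 kcal/mol. +1.8 kcal/mol is the median correction of 42 counted steps of this one class; four in five of them lie from +1.4 kcal/mol to +2.2 kcal/mol; this step's own correction lies at the lower end of that range. Knowing the class sharpens the estimate: add 1.8 kcal/mol to the electronic reaction energy of a further step to reach the one with zero-point energy, margin 0.4 kcal/mol, that range's farthest reach from its median; what the margin covers is the correction's spread, not the error of a reaction energy. On this step the coarser rule adds nothing: -29.6 kcal/mol against -28.2 kcal/mol computed, 1.4 kcal/mol apart, inside the coarser rule's margin of 1.8 kcal/mol. Worked with the class's median, -29.6 kcal/mol plus 1.8 kcal/mol comes to -27.8 kcal/mol, 0.4 kcal/mol from the computed -28.2 kcal/mol, inside the class's margin of 0.4 kcal/mol; here the class's rule comes nearer.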